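The forecaster could see the structures, the bonds that change and the level of the calculation, and it could see no number. The reaction as drawn is `C[N+:4](=[CH2:3])[N-:5]C(=O)C(F)(F)F.c1cc([C:7]#[CH:9])co1>>C[N:4]1[CH2:3][CH:9]=[C:7](c2ccoc2)[N:5]1C(=O)C(F)(F)F`. The step drawn here, read from left to right, is a 1,3-dipolar cycloaddition of an azomethine imine to an alkyne. Partner A is `[CH2:3]=[N+:4](C)[N-:5]C(=O)C(F)(F)F`, which bears C3, N4 and N5, and partner B is `[CH:9]#[C:7]c1ccoc1`, which bears C7 and C9.

What does the drawing settle? In partner A, N4 carries a methyl group and stands between the methylene end C3 and N5, and N5 bears the trifluoroacetyl group. In partner B, C7 bears the furan ring, and C9 is the terminal alkyne carbon. Two bonds form, C3-C9 and N5-C7. C3-N4 drops to a single bond, and C7-C9 drops to a double bond. The product holds a five-membered ring. The drawing leaves open how far each bond has come at the transition state, and how high the climb is.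

The forecaster reasoned that the trifluoroacetyl group would pull electron density out of N5. It mistakenly concluded that the nucleophilic character of the dipole would gather on C3, whereas the nucleophilic end of an azomethine imine is the terminal nitrogen, here N5. The forecaster reasoned that the furyl ring would polarise the alkyne and make C9 the electrophilic end, which is probably mistaken, as this electron-rich ring should make C9 the nucleophilic end. It expected C3-C9 to be the shorter of the two forming bonds at the transition state. The forecaster judged that both forming bonds would still be long there, and it concluded that the transition state would be central. For the barrier, the forecaster argued that the acyl group would dampen the dipole and that the furyl ring would do little to activate the alkyne. It concluded that the two partners would be ill matched and based its barrier on that.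

What has to be known comes in order, and geometry is the first of it. The optimised saddle point has a single imaginary frequency of 407i cm-1. The same structure has C3-C9 at 2.03 Å at the transition state. The forecast of 2.20 Å for C3-C9 turned out 0.17 Å too long. Turning to the other forming bond, the structure has N5-C7 at 2.86 Å. The forecast of 2.50 Å for N5-C7 turned out 0.36 Å too short.

A length is still a proxy, so how far has each bond come? For that question, by bond order is meant the Wiberg bond order in the IAO basis, by charge the IAO charge, at B3LYP-D3(BJ)/def2-SVP. The saddle point has C3-C9 with a bond order of 0.42 at the transition state and N5-C7 with a bond order of 0.09. C3-C9 has covered 41% of the way to its product bond order, and N5-C7 has covered 9% of the way to its product bond order. On average the two forming bonds stand at 25% of their change in bond order. The blind forecast that the transition state would be central does not hold: the transition state is early.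

Which motion carries the system across the saddle? Of the stretching of the two forming bonds in the imaginary mode, C3-C9 makes up 94%. Along the path C3-C9 changes before N5-C7.

Does charge pass between the partners? Partner B has given up 0.10 e of charge at the transition state, and partner A has taken up 0.10 e of charge at the transition state. Which orbital pair lies closer? The gap from the HOMO of partner A to the LUMO of partner B at B3LYP-D3(BJ)/def2-SVP, 6.4 eV, is larger than the gap from the HOMO of partner B to the LUMO of partner A at B3LYP-D3(BJ)/def2-SVP, 4.2 eV.

Energies remain, and they need a convention. Here, the level is ωB97M-V/def2-TZVP//B3LYP-D3(BJ)/def2-SVP in the gas phase, the energies are given in electronic energy and a barrier is counted from the complex of the two partners, unless something else is named. What does reaching the transition state cost each partner? The electronic distortion energy of partner A at B3LYP-D3(BJ)/def2-SVP in the gas phase, 11.4 kcal/mol, is larger than that of partner B, 8.2 kcal/mol. On the other side stands an electronic interaction energy of -17.2 kcal/mol between the two distorted partners at the transition state at B3LYP-D3(BJ)/def2-SVP in the gas phase. The step as a whole comes with a -46.3 kcal/mol reaction energy at ωB97M-V/def2-TZVP//B3LYP-D3(BJ)/def2-SVP in the gas phase, in electronic energy, between the minima at the two ends of the path.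

How high is the climb? The calculation gives a barrier of 16.7 kcal/mol at ωB97M-V/def2-TZVP//B3LYP-D3(BJ)/def2-SVP in the gas phase, in electronic energy, above the complex of the two partners. The blind forecast of 18.0 kcal/mol for the barrier in electronic energy above the complex of the two partners at ωB97M-V/def2-TZVP//B3LYP-D3(BJ)/def2-SVP in the gas phase turned out 1.3 kcal/mol too high, which counts as a hit.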